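What happens to the bonds of the step `F/[CH:4]=[C:6](c1ccccc1)/[CH:5]=[CH:10]\[CH:2]=[CH:11]/[CH3:7]>>F[CH2:4]/[C:6](c1ccccc1)=[CH:5]\[CH:10]=[CH:2]/[CH:11]=[CH2:7]`, and what stands at its reacting atoms? Fluorine and one hydrogen sit on C4, whose remaining neighbour is C6, and C6 carries a phenyl ring. At the other end of the chain, C7 is a methyl carbon, bonded to C11 and to three hydrogens, one of which is H7. As drawn, from left to right, this step is a [1,7]-sigmatropic hydrogen shift.

The reactant is an open chain of seven carbons, running C4, C6, C5, C10, C2, C11, C7. Its three double bonds are C6-C4, C10-C5 and C11-C2, and the single bonds C5-C6, C2-C10 and C7-C11 alternate with them. The reacting atoms C4 and C7 are the two ends of that chain, with five carbons between them. C5, C10, C2 and C11 each carry one hydrogen, and none of them takes on or gives up a hydrogen in this step. H7 is the one atom that changes its partner: the H7-C7 bond breaks and the H7-C4 bond forms. C7-C11, C2-C10 and C5-C6 each rise to a double bond. C11-C2, C10-C5 and C6-C4 each drop to a single bond. No bond to fluorine or to the phenyl ring stands among the changes, neither structure has a formal charge, and the chain stays open, with no ring formed or opened. In the product, C4 is the carbon of a fluoromethyl group on C6, bearing fluorine, the former H7 and one further hydrogen, and C7 is a methylene end with two hydrogens.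

Barriers from the reactant at its lowest located minimum, in electronic energy, in the gas phase, on geometries optimised at B3LYP-D3(BJ)/def2-SVP. This step's barrier reads 27.8 kcal/mol at M06-2X/def2-TZVP and 29.4 kcal/mol at ωB97M-V/def2-TZVP, a move by +1.6 kcal/mol. Eight of ten of the 210 steps of its class computed alike show a move between +0.7 kcal/mol and +1.8 kcal/mol, with a median of +1.3 kcal/mol: this step lies inside that span. A next step of this class computed alike: its barrier at M06-2X/def2-TZVP plus the class's median, give or take 0.6 kcal/mol, is what to expect at ωB97M-V/def2-TZVP: it held in eight of ten or more of these steps. This step's own sum, 29.1 kcal/mol, misses its barrier at ωB97M-V/def2-TZVP by 0.3 kcal/mol: within the allowance; with nothing added the two barriers lie 1.6 kcal/mol apart; this step is itself among the 210 steps counted.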